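The fluoro member: `F[C:4](=[CH2:1])[CH:7]=[O:2].C1C[CH:3]=[CH:9]1>>F[C:4]1=[CH:7][O:2][C@@H:3]2CC[C@@H:9]2[CH2:1]1`. The ethyl member: `CC[C:4](=[CH2:1])[CH:7]=[O:2].C1C[CH:3]=[CH:9]1>>CC[C:4]1=[CH:7][O:2][C@@H:3]2CC[C@@H:9]2[CH2:1]1`. One class holds both reactions shown: taken from left to right as drawn, either one is a hetero-Diels-Alder reaction of a heterodiene with an alkene.

Same in both: the left-hand side pairs a four-membered carbon ring, whose double bond is C9-C3, with an open chain running C1, C4, C7, O2, where C1 is a methylene end double-bonded to C4 and C7 is double-bonded to O2. The right-hand side is one molecule in each case: a ring of six atoms, C1, C4, C7, O2, C3, C9, fused to the four-membered ring along C9-C3. New on the right are two single bonds: C1-C9 forms and O2-C3 forms. Three double bonds of the left-hand side are gone: C1-C4 drops to a single bond, C7-O2 drops to a single bond, and C9-C3 drops to a single bond. C4-C7 rises to a double bond. The one group that changes is the substituent on C4: a fluorine atom in the fluoro member, an ethyl group in the ethyl member. On the left, C4 bears it as the chain carbon bonded to C1 and C7; on the right, C4 bears it as a member of the new ring, at one end of the new double bond. Either way the group sits directly on an atom whose bonds change.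

Only the medium changes; the reaction energies stay electronic and at B3LYP-D3(BJ)/def2-SVP; which member has the lower, that is the more negative, reaction energy is said only for differences above 1.0 kcal/mol; the four numbers rest on the structures optimised in the gas phase; both reaction energies are defined alike: the difference between the separate, relaxed molecules of the two sides, with the left-hand side subtracted. The reaction energies in the gas phase are -35.1 kcal/mol (the fluoro member) and -34.5 kcal/mol (the ethyl member); with a difference of 0.6 kcal/mol no lower member is named. The fluoro member's reaction energy in a conductor-like polarizable continuum model of toluene amounts to -34.4 kcal/mol, the ethyl member's to -33.3 kcal/mol; the difference comes to 1.1 kcal/mol, and the lower value belongs to the fluoro member. The difference, the ethyl member's reaction energy less the fluoro member's, is what a formal exchange would cost or give: the ethyl member's reaction forwards together with the fluoro member's backwards. As the medium changes, the fluoro member's reaction energy shifts by +0.7 kcal/mol, the ethyl member's by +1.2 kcal/mol; that takes the difference from +0.6 kcal/mol to +1.1 kcal/mol: a change of 0.5 kcal/mol. The count for this class covers 112 pairs built from 141 reactions: 0.3 kcal/mol is the median size of a difference's change, 1.4 kcal/mol that of a reaction energy's shift; in eight pairs out of ten the change is 0.7 kcal/mol or less; a lower member can be named in the gas phase in 76 pairs: in the conductor-like model of toluene the same member is lower in 74, the other in none, and the call is too close in 2; this pair was itself counted. On a further pair from this class, the difference in the gas phase is kept as the estimate in the conductor-like model of toluene, with 0.7 kcal/mol either way covering eight cases out of ten; in 74 of the 76 ranked pairs the lower member stays the same; for a single reaction energy the median shift is 1.4 kcal/mol, two times the difference's 0.3 kcal/mol or more; the 0.7 kcal/mol reflects how the differences scatter, not how accurate the continuum model is. For this pair the rule is off by 0.5 kcal/mol, a miss within the 0.7 kcal/mol that covers eight pairs in ten; no ranking can be given in the gas phase; in the conductor-like model of toluene the fluoro member is the lower.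

How often such an estimate holds was counted on some computed cases of the class; for further cases it may hold less often.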